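What can be read off the drawing before any energy is asked for? The reactant `CC(C)O/[CH:8]=[CH:3]/[CH2:1][O:6][CH:2]=[CH2:9]` is an allyl vinyl ether. O6 joins the methylene carbon C1 to the vinyl carbon C2, and C2 carries the terminal methylene C9. On the allyl side C1 is bonded to C3, and C3 is doubly bonded to C8. The one substituent on a reacting atom is the isopropoxy group, which sits on C8. The product `CC(C)O[C@H:8]([CH2:9][CH:2]=[O:6])[CH:3]=[CH2:1]` keeps that group on C8.

Which bonds have to change? C9-C8 forms and O6-C1 breaks. C2-O6 rises to a double bond, and so an aldehyde appears. C1-C3 rises to a double bond, giving a terminal vinyl group. C9-C2 drops to a single bond, and C3-C8 drops to a single bond. The reacting atoms form a ring of six atoms at the transition state, and the shape studied is the boat.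

What would one expect from this alone? The forecaster reasoned that the alkoxy group on C8 would stabilise positive character on the allyl fragment as the carbon-oxygen bond gives way. It therefore expected O6-C1 to stretch before C9-C8 tightens. The forecaster thought that both changes would still belong to a single passage with no intermediate. It judged that the array would be neither reactant-like nor product-like at the top. For the height, the forecaster argued that the boat should cost extra over the chair, and it expected the alkoxy group to add a further retarding effect.

Two conventions have to be fixed before any number can be trusted. On the energies, barriers are counted from the minimum at the reactant end of the path; unless something else is named they are given in electronic energy, in the gas phase, at B3LYP-D3(BJ)/def2-SVP. On the bonds, bond orders are Wiberg bond orders in the IAO basis.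

Where do the two ends of the six-atom array stand near the start of the stretch? The place to look is the gap between C9 and C8 and the link from O6 to C1: 4% into the stretch of the path in which the bonds change, the electronic energy at B3LYP-D3(BJ)/def2-SVP in the gas phase stands at 14.9 kcal/mol above the minimum at the reactant end of the path; C9-C8 is 2.76 Å long (bond order 0.03), O6-C1 is 1.55 Å long (0.82).

How high is the top? The saddle point stands for a barrier of 29.0 kcal/mol in electronic energy above the minimum at the reactant end of the path at B3LYP-D3(BJ)/def2-SVP in the gas phase. A second functional on the same geometry yields a barrier of 35.0 kcal/mol in electronic energy above the minimum at the reactant end of the path at ωB97M-V/def2-TZVP//B3LYP-D3(BJ)/def2-SVP in the gas phase. As to the height, the blind forecast of 33.0 kcal/mol for the barrier in electronic energy above the minimum at the reactant end of the path at B3LYP-D3(BJ)/def2-SVP in the gas phase was 4.0 kcal/mol too high.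

Where along the stretch is that top? The transition state lies at 44% of the stretch of the path in which the bonds change. On its position, the blind forecast that the transition state would be central holds: judged by how far the bond changes have come, the transition state is central.

What do the same two contacts look like on the product side of the saddle? There, 76% into the stretch of the path in which the bonds change, the electronic energy at B3LYP-D3(BJ)/def2-SVP in the gas phase stands at 20.5 kcal/mol above the minimum at the reactant end of the path; C9-C8 is 2.04 Å long (bond order 0.64), O6-C1 is 2.41 Å long (0.06).

Which of the two bonds moves first? O6-C1 is half changed at 31% of the stretch of the path in which the bonds change, and C9-C8 is half changed at 63% of that stretch. Concerning the sequence, the blind forecast that O6-C1 would change before C9-C8 along the path holds: along the path O6-C1 changes before C9-C8.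

Is there any pause between the two events? The forecast that the path would run in one stage holds: the path runs in one stage.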